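`c1ccc(O[C:4](/[CH:9]=[CH:1]\[CH:6]=[CH2:3])=[CH2:7])cc1>>c1ccc(O[C:4]2=[CH:9][CH:1]=[CH:6][CH2:3][CH2:7]2)cc1`

`Clc1cccc([C:4](/[CH:9]=[CH:1]\[CH:6]=[CH2:3])=[CH2:7])c1>>Clc1cccc([C:4]2=[CH:9][CH:1]=[CH:6][CH2:3][CH2:7]2)c1`

The pair shown is made of two reactions of a single class: from left to right as drawn, a 6 pi electrocyclic ring closure each time.

The single change between the two structures is the group on C4: the phenoxy member carries a phenoxy group there, joined through its oxygen atom, and the 3-chlorophenyl member carries a 3-chlorophenyl group, joined through a ring carbon. The left-hand side of each reaction is an open chain of six carbon atoms with three double bonds. The right-hand side is a six-membered carbon ring with two double bonds in the ring. For both reactions the bond changes are the same. C3-C7 forms, joining the two methylene ends of the chain and closing the ring. C6-C1 and C9-C4 each rise to a double bond, and C3-C6, C1-C9 and C4-C7 each drop to a single bond. The changed group sits on C4, an atom whose bonds change, on both sides of each reaction. On the left-hand side C4 carries it beside the double bond to C7; on the right-hand side C4 is a ring atom carrying it beside the double bond to C9. The chlorine of the 3-chlorophenyl member stands on the aryl ring, off the reacting atoms.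

Structures are not part of the comparison: reactants and products are those optimised at B3LYP-D3(BJ)/def2-SVP for both levels; lower means more negative or less positive, and a lower member is named only where the two differ by more than 1.0 kcal/mol; right-hand side less left-hand side, taken between the reactant and the product, each at its lowest located minimum: that is either member's reaction energy; only the level changes; the reaction energies stay electronic and in the gas phase.

The reaction energies at M06-2X/def2-TZVP are -20.2 kcal/mol (the phenoxy member) and -21.7 kcal/mol (the 3-chlorophenyl member), so that the 3-chlorophenyl member lies 1.5 kcal/mol lower.

At ωB97M-V/def2-TZVP the reaction energy of the phenoxy member is -21.7 kcal/mol and that of the 3-chlorophenyl member -22.7 kcal/mol: too close to call, the difference being 1.0 kcal/mol.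

The difference, the 3-chlorophenyl member's reaction energy less the phenoxy member's, is what a formal exchange would cost or give: the 3-chlorophenyl member's reaction forwards together with the phenoxy member's backwards.

The phenoxy member's reaction energy shifts by -1.5 kcal/mol between M06-2X/def2-TZVP and ωB97M-V/def2-TZVP; the 3-chlorophenyl member's shifts by -1.0 kcal/mol; the difference reads -1.5 kcal/mol at M06-2X/def2-TZVP and -1.0 kcal/mol at ωB97M-V/def2-TZVP and so changes by 0.5 kcal/mol.

The count for this class covers 108 pairs built from 88 reactions: signs aside, the median is 1.6 kcal/mol for a reaction energy's shift and 0.3 kcal/mol for a difference's change, and 0.5 kcal/mol bounds the change in eight pairs out of ten; 57 pairs can be ranked at M06-2X/def2-TZVP, and at ωB97M-V/def2-TZVP the ranking is unchanged in 46, reversed in none and lost, as too close, in 11; that count includes this pair.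

Looking ahead to the next pair of this class, take the difference as it stands at M06-2X/def2-TZVP and use that value at ωB97M-V/def2-TZVP: eight pairs out of ten stay within 0.5 kcal/mol; of the 57 ranked pairs the ranking survives in 46; for a single reaction energy the median shift is 1.6 kcal/mol, two times the difference's 0.3 kcal/mol or more; whether either level is right in itself, these counts do not say.

This pair: a change of 0.5 kcal/mol in the difference, within the 0.5 kcal/mol that covers eight pairs in ten; and a ranking is possible at M06-2X/def2-TZVP (the 3-chlorophenyl member lower) but not at ωB97M-V/def2-TZVP.

How often such an estimate holds was counted on some computed cases of the class; for further cases it may hold less often.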